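`C[C:2]#[CH:4].C=[C:3]=[CH:9][CH2:6]N`

I start with the ring of reacting atoms at the saddle point. It has six members: C2, C4, H6, C6, C9, C3. I walk round it once to be sure of who is joined to whom.

The alkyne is `C[C:2]#[CH:4]`. C2 carries the methyl group, C4 is the terminal carbon. The other partner is `C=[C:3]=[CH:9][CH2:6]N`. C3 is the central carbon of the allene, C9 is its neighbour, and C6 bears the amino group and H6.

Now the bonds. C3-C2 forms. C4-H6 forms. C6-H6 breaks. That moves H6 across from one molecule to the other. Inside the ring, C9-C6 rises to a double bond and C3-C9 drops to a single bond. The triple bond C2-C4 ends as a double bond. I write the product as `C=[C:3]([C:2](C)=[CH2:4])/[CH:9]=[CH:6]/N` and check it against that list. Good.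

The geometries of the saddle point and of the minima on both sides were optimised at B3LYP-D3(BJ)/def2-SVP. Every other level is a single point on those structures.

What is open? How high is the barrier at the level of the geometries? What do the other two levels give for the same climb? By how much does each differ from the geometry's own level?

I need a convention before any energy: unless something else is named, an energy here is an electronic energy at B3LYP-D3(BJ)/def2-SVP in the gas phase, and a barrier is counted from the separated molecules.

Barriers come next. In the calculation, keeping the structures of the saddle point and of the minima on both sides as B3LYP-D3(BJ)/def2-SVP gave them, the barrier in electronic energy above the separated molecules in the gas phase is 27.0 kcal/mol at B3LYP-D3(BJ)/def2-SVP, 33.5 kcal/mol at B3LYP/def2-SVP and 36.2 kcal/mol at ωB97M-V/def2-TZVP.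

Then the shifts, taking the levels in the same order. Set against B3LYP-D3(BJ)/def2-SVP, B3LYP/def2-SVP//B3LYP-D3(BJ)/def2-SVP raises the barrier, counted from the separated molecules, by 6.5 kcal/mol, both in electronic energy in the gas phase. Set against B3LYP-D3(BJ)/def2-SVP, ωB97M-V/def2-TZVP//B3LYP-D3(BJ)/def2-SVP raises the barrier, counted from the separated molecules, by 9.2 kcal/mol, both in electronic energy in the gas phase.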